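How high is the barrier of the step `COC(OC)[C:9]#[N+:4][S-:7].C[C:2]#[C:3]C=O>>COC(OC)[c:9]1[n:4][s:7][c:2](C)[c:3]1C=O`, and what do I allow for on a next step of its class?

Two bonds have to be made, C9-C3 and S7-C2, while C9-N4 and C3-C2 each drop from a triple to a double bond. The step drawn here, read from left to right, is a 1,3-dipolar cycloaddition of a nitrile sulfide to an alkyne.

Start with the nitrile sulfide, `COC([C:9]#[N+:4][S-:7])OC`. It holds a chain of three atoms, C9, N4 and S7. C9 is triply bonded to N4, N4 carries the formal positive charge, and S7, at the open end, carries the formal negative charge. Beyond the chain, C9 bears a dimethoxymethyl group, one carbon with two methoxy groups and a hydrogen on it.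

The partner, `C[C:2]#[C:3]C=O`, is an alkyne that carries an aldehyde group. Its triple bond runs between C2 and C3. C2 bears a methyl group, and C3 bears the formyl group, the aldehyde carbon with its oxygen.

The two ends of the chain are the atoms that take up the alkyne: C9 binds C3, the carbon with the formyl group, and S7 binds C2, the carbon with the methyl group. N4 stays joined to C9 and S7 and gains no new partner.

The product, `COC(OC)[c:9]1[n:4][s:7][c:2](C)[c:3]1C=O`, holds a new five-membered ring, an isothiazole, made up of C9, N4, S7, C2 and C3. The formal charges are gone, and S7 now links N4 and C2.

Barriers from the complex of the two partners, in electronic energy, in the gas phase, on geometries optimised at B3LYP-D3(BJ)/def2-SVP. At B3LYP-D3(BJ)/def2-SVP the saddle point lies 0.4 kcal/mol below the separated molecules and above the complex to which they first bind, 11.5 kcal/mol below them: the barriers here count from that complex. One caution: in a basis of this size each partner borrows the other's basis functions once the two are close, which lowers the complex and the transition state by a few kcal/mol against the separated molecules (basis-set superposition). The barrier of this step: 11.1 kcal/mol at B3LYP-D3(BJ)/def2-SVP; 13.3 kcal/mol at ωB97M-V/def2-TZVP; the move, +2.2 kcal/mol. In its class, 363 steps computed alike, the same change comes to +2.1 kcal/mol in the median and to between +0.8 kcal/mol and +3.1 kcal/mol in eight of ten: this step lies inside that span. In eight of ten or more of these steps the class's median, added to the barrier at B3LYP-D3(BJ)/def2-SVP, gave the barrier at ωB97M-V/def2-TZVP to within 1.3 kcal/mol: on a next step of the class computed alike allow for that much. This step's own sum, 13.2 kcal/mol, misses its barrier at ωB97M-V/def2-TZVP by 0.1 kcal/mol: within the allowance; without the median added the miss is 2.2 kcal/mol; this step is one of the 363 steps counted.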